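In `Br[C:5]([CH:2]=[CH2:6])=[CH2:8].CC[CH:9]=[O:3]>>CC[C@H:9]1[CH2:8][C:5](Br)=[CH:2][CH2:6][O:3]1` the bonds to be made are C8-C9 and C6-O3, and neither exists in the starting molecules. The step drawn here, read from left to right, is a hetero-Diels-Alder reaction of a diene with a heterodienophile.

The diene is `[CH2:6]=[CH:2][C:5](=[CH2:8])Br`, a chain of four carbons in the sequence C8, C5, C2, C6, with double bonds at C8-C5 and C2-C6 and a single bond at C5-C2 between them. Its two ends, C8 and C6, are both plain methylene groups. Bromine sits on the inner carbon C5, next to the C8 end, and the other inner carbon, C2, carries a hydrogen. The heterodienophile is `CC[CH:9]=[O:3]`, propanal, whose carbonyl double bond is C9-O3. C9 bears an ethyl group and a hydrogen, and O3 bears nothing else.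

C8-C9 forms as a new carbon-carbon bond at one end of the diene, and C6-O3 forms as a new carbon-oxygen bond at the other. C8-C5 drops to a single bond, C2-C6 drops to a single bond, and C9-O3 drops to a single bond. C5-C2 rises to a double bond. The carbon-bromine bond stays as drawn. At the saddle point the reacting atoms form a ring of six atoms, and the shape is exo.

The product `CC[C@H:9]1[CH2:8][C:5](Br)=[CH:2][CH2:6][O:3]1` has a new six-membered ring with O3 as its one oxygen atom. C9 now bears the ethyl group, a hydrogen, C8 and O3, and is drawn with one defined configuration. The bromine stays on C5, now a ring carbon joined to C2 by the new double bond.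

Both barriers are electronic energies in the gas phase, counted from the separated molecules, on geometries from B3LYP-D3(BJ)/def2-SVP. The barrier of this step: 28.9 kcal/mol at B3LYP/def2-SVP; 22.2 kcal/mol at B3LYP-D3(BJ)/def2-SVP; the move, -6.7 kcal/mol. Over 638 steps of the class, computed alike, that change has a median of -7.2 kcal/mol; its middle eight tenths run from -8.9 kcal/mol to -6.0 kcal/mol: this step lies inside that span. Add the class's median to a barrier at B3LYP/def2-SVP: in eight of ten or more of these steps the sum lay within 1.7 kcal/mol of the barrier at B3LYP-D3(BJ)/def2-SVP; on a next step of the class allow for as much. This step's own sum, 21.7 kcal/mol, misses its barrier at B3LYP-D3(BJ)/def2-SVP by 0.5 kcal/mol: within the allowance.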